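We begin at the bond that turns. In `c1ccc(-c2cc[c:8](-[c:1]3[n:3]n[c:2]([CH3:4])[n:7]3-[c:13]3[c:5](-[c:6]4cccc[cH:10]4)ccc[cH:12]3)[cH:9]c2)cc1`, molecule A, that bond is N7-C13, and it joins a triazole ring to a benzene ring. In `COc1c[cH:16][c:18](-[c:15]2[c:14]([CH3:19])[nH]c(-c3ccccc3)[c:20]2-[c:17]2ccccc2)[c:22](OC)c1`, molecule B, it is C15-C18, and it joins a pyrrole ring to a benzene ring. OrbMol v2 (a neural network potential) gave the energies and coordinates. On the board we draw each axis end on, with the azole ring in front and the benzene ring behind, and we mark the atoms that flank it. The step, each time, is a turn about the bond between two aromatic rings, by way of the flat form. Around N7-C13 of molecule A, C5 bears an aryl ring, C12 bears a hydrogen, C2 bears a methyl group and C1 bears an aryl ring. Of the four atoms beside the axis of molecule B, C20 bears an aryl ring, C14 bears a methyl group, C16 bears a hydrogen and C22 bears a methoxy group. Setting these lists side by side, we find a methyl group, an aryl ring and a hydrogen in each; the fourth entry is where the drawings part, with an aryl ring on the benzene side of molecule A and a methoxy group on the benzene side of molecule B. The axis also starts from different atoms: a ring nitrogen, N7, in molecule A and a ring carbon, C15, in molecule B.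

Now we walk molecule A over the top, watching which edge meets which. At the saddle point C2 of molecule A faces C12 and C1 faces C5. At the saddle point the twist of one ring against the other of molecule A comes to 18°; it is about 65° before the turn and about 65° after the turn. We then go round the saddle point, one edge at a time. On the edge where C2 of molecule A faces C12, the closest contact at the saddle point is H4···H12 at 1.94 Å. Where C1 of molecule A passes C5, C8···C6 closes to 2.99 Å at the transition state. Before the turn N7-C13 of molecule A is 1.43 Å, at the saddle point 1.45 Å, after the turn 1.43 Å. We look next at the rings hanging off the axis, noting that the aryl ring on C1 carries a phenyl ring at its far end. The group joined through C1-C8 of molecule A turns as well, and the group joined through C5-C6 of molecule A turns as well.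

Molecule B comes next, and we trace the same edges from the pyrrole side. At the saddle point C14 of molecule B faces C16 and C20 faces C22. Before the turn the angle between the two ring planes of molecule B is about 55°, at the saddle point 4°, after the turn about 60°. On the edge where C14 of molecule B faces C16, the closest contact at the transition state is H19···H16 at 2.01 Å. We mark the phenyl ring on C20 in a second colour. C20-C17 of molecule B turns as well on the way. The second methoxy group sits opposite C18, away from the axis.

Now we put energies on the board. Numbers mean gas-phase electronic energy, measured from the first minimum. We find a barrier of 32.4 kcal/mol for molecule A and a 14.4 kcal/mol barrier for molecule B. Each barrier comes from one starting conformer only. The end of molecule A lies at 0.1 kcal/mol against the start, which counts as level. From molecule B to molecule A the barrier goes up by 18.0 kcal/mol. We read that gap with both whole drawings in front of us. These molecules differ in more than the groups next to the axis. Counted from the start, the final form of molecule B is 2.9 kcal/mol higher. The potential mimics ωB97M-V in def2-TZVPD. We leave both drawings on the board with their routes traced in chalk. Each molecule has a single computed saddle point here, and others may exist.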